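Two bonds have to be made in `CS(=O)(=O)[N:2]=[N+:9]=[N-:1].CCO[C:3]#[CH:8]>>CCO[c:3]1[n:1][n:9][n:2](S(C)(=O)=O)[cH:8]1`, N2-C8 and N1-C3, and none is drawn as broken. The partner on the left, `CS(=O)(=O)[N:2]=[N+:9]=[N-:1]`, is a chain of three nitrogens: N2 carries the methanesulfonyl group, N9 in the middle has a formal positive charge and N1 at the open end a formal negative charge. The partner on the right, `CCO[C:3]#[CH:8]`, has C3 and C8 joined by a triple bond, with the ethoxy group on C3 and a hydrogen on C8. The two ends of each partner differ: the chain has the sulfonyl group at one end only, and the triple bond has the ethoxy group at one end only. Each end of the chain meets one end of the triple bond: N2 is joined to the carbon that holds the hydrogen, N1 to the carbon that holds the ethoxy group. The product as drawn, `CCO[c:3]1[cH:8][n:2](S(C)(=O)=O)[n:9][n:1]1`, holds a five-membered ring of three nitrogens and two carbons. N9 stays bonded to N1 and C8 stays bonded to C3, and the drawing places both links in the new ring. In the product C8 keeps its hydrogen, C3 its ethoxy group and N2 the methanesulfonyl group. As drawn, from left to right, this step is a 1,3-dipolar cycloaddition of an azide to an alkyne.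

Energies and bond orders now come in. Here the level is B3LYP-D3(BJ)/def2-SVP in the gas phase, energies are told in electronic energy and a barrier is measured from the complex of the two partners, save where something else is named. By bond order is meant the Wiberg bond order in the IAO basis, by charge the IAO charge. Attention goes along the path to N2-C8 and N1-C3, the two bonds that the drawing requires. Where does the transition state lie on the stretch in which these bonds change? The transition state lies at 24% of the stretch of the path in which the bonds change. The distances to read there run from N2 to C8 and from N1 to C3. Once 24% of the stretch of the path in which the bonds change lies behind, the electronic energy at B3LYP-D3(BJ)/def2-SVP in the gas phase has come to 23.5 kcal/mol above the complex of the two partners; N2-C8 measures 2.17 Å (bond order 0.29), N1-C3 measures 2.26 Å (0.27). How high is the barrier? The calculation finds a barrier that comes to 23.5 kcal/mol in electronic energy above the complex of the two partners at B3LYP-D3(BJ)/def2-SVP in the gas phase. Beside it stands a barrier that comes to 27.1 kcal/mol in electronic energy above the complex of the two partners at ωB97M-V/def2-TZVP//B3LYP-D3(BJ)/def2-SVP in the gas phase. How far have the two forming bonds come at the transition state? Early or late is judged here by the bond orders: on average the two forming bonds have come 22% of their way at the transition state (early under 40%, late over 60%), which makes it early; the place on the way, in per cent of the stretch, is a second measure. The path runs in one stage.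

Beyond the transition state, the atoms to look at are again N2 and C8, N1 and C3. Once 74% of the stretch of the path in which the bonds change lies behind, the electronic energy at B3LYP-D3(BJ)/def2-SVP in the gas phase has come to 33.9 kcal/mol below the complex of the two partners; N2-C8 measures 1.55 Å (bond order 1.01), N1-C3 measures 1.61 Å (0.98). The path goes on beyond the point at 74% of that stretch: the energy there is still 32.6 kcal/mol above the minimum at the product end of the path. The whole step has a reaction energy of -66.5 kcal/mol in electronic energy between the minima at the two ends of the path at B3LYP-D3(BJ)/def2-SVP in the gas phase.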